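Read from the drawn structures, the diene `[CH2:2]=[CH:9][C:1](=[CH2:6])C` carries a methyl group on C1, an inner carbon of its four-carbon chain, while both ends, C2 and C6, are unsubstituted methylene carbons. Its partner `N#C/[CH:8]=[CH:4]/Cl` is a disubstituted alkene: the cyano group sits on C8 and the chlorine on C4, on opposite sides of the double bond. The whole change is written as `C[C:1]([CH:9]=[CH2:2])=[CH2:6].N#C/[CH:8]=[CH:4]/Cl>>C[C:1]1=[CH:9][CH2:2][C@@H:4](Cl)[C@H:8](C#N)[CH2:6]1`. Two bonds form, C2-C4 and C6-C8, so a six-membered carbocycle closes, giving `C[C:1]1=[CH:9][CH2:2][C@@H:4](Cl)[C@H:8](C#N)[CH2:6]1`. Within the diene, C2-C9 drops to a single bond, as does C1-C6, and C9-C1 rises to a double bond; in the alkene, C4-C8 drops to a single bond. In the product the chlorine-bearing carbon is joined to C2 and the cyano-bearing carbon to C6, the methylene next to the methyl-substituted C1. At the saddle point the reacting atoms form a ring of six atoms, and the approach located is the endo one.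

The saddle point and the minima on both sides were optimised at B3LYP-D3(BJ)/def2-SVP; everything else discussed below enters as a single-point energy on those structures. Two questions are then open. How high is the barrier at the level of the geometry? And what does each of the other levels give for the same step?

On the convention: what follows is electronic energy at B3LYP-D3(BJ)/def2-SVP in the gas phase wherever nothing else is named, with each barrier counted from the separated molecules. For the step as optimised, the calculation gives a 13.3 kcal/mol barrier in electronic energy above the separated molecules at B3LYP-D3(BJ)/def2-SVP in the gas phase. The next entry is a 23.0 kcal/mol barrier in electronic energy above the separated molecules at B3LYP/6-31G(d)//B3LYP-D3(BJ)/def2-SVP in the gas phase. Then comes an 11.5 kcal/mol barrier in electronic energy above the separated molecules at PBE0-D3(BJ)/def2-SVP//B3LYP-D3(BJ)/def2-SVP in the gas phase. Two further entries are a 19.4 kcal/mol barrier in electronic energy above the separated molecules at ωB97X-D/6-311+G(d,p)//B3LYP-D3(BJ)/def2-SVP in the gas phase, and a 21.5 kcal/mol barrier in electronic energy above the separated molecules at ωB97X-D/def2-TZVP//B3LYP-D3(BJ)/def2-SVP in the gas phase. The remaining entry is a 20.0 kcal/mol barrier in electronic energy above the separated molecules at ωB97M-V/def2-TZVP//B3LYP-D3(BJ)/def2-SVP in the gas phase.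

The shifts are given in the same order. In electronic energy in the gas phase, the change from B3LYP-D3(BJ)/def2-SVP to B3LYP/6-31G(d)//B3LYP-D3(BJ)/def2-SVP raises the barrier, counted from the separated molecules, by 9.7 kcal/mol. In electronic energy in the gas phase, the change from B3LYP-D3(BJ)/def2-SVP to PBE0-D3(BJ)/def2-SVP//B3LYP-D3(BJ)/def2-SVP lowers the barrier, counted from the separated molecules, by 1.8 kcal/mol. In electronic energy in the gas phase, the change from B3LYP-D3(BJ)/def2-SVP to ωB97X-D/6-311+G(d,p)//B3LYP-D3(BJ)/def2-SVP raises the barrier, counted from the separated molecules, by 6.0 kcal/mol. In electronic energy in the gas phase, the change from B3LYP-D3(BJ)/def2-SVP to ωB97X-D/def2-TZVP//B3LYP-D3(BJ)/def2-SVP raises the barrier, counted from the separated molecules, by 8.2 kcal/mol. In electronic energy in the gas phase, the change from B3LYP-D3(BJ)/def2-SVP to ωB97M-V/def2-TZVP//B3LYP-D3(BJ)/def2-SVP raises the barrier, counted from the separated molecules, by 6.7 kcal/mol.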